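The reaction `C1C[N+:3]([O-:4])=[CH:5]C1.c1coc([C:7]#[CH:9])c1>>c1coc([C:7]2=[CH:9][C@H:5]3CCC[N:3]3[O:4]2)c1` needs two new bonds, C5-C9 and O4-C7, and breaks none outright. C5-N3 drops to a single bond, and C9-C7 drops to a double bond. The step drawn here, read from left to right, is a 1,3-dipolar cycloaddition of a nitrone to an alkyne.

The nitrone `[O-:4][N+:3]1=[CH:5]CCC1` is a ring of five atoms in which N3 carries a positive formal charge, O4 carries a negative one, and C5 is double-bonded to N3. The alkyne `[CH:9]#[C:7]c1ccco1` has a furan ring on C7 and a hydrogen on C9, with C9-C7 as the triple bond. C5 and O4 are the two ends of the nitrone that react, and C9 and C7 are the two ends of the alkyne. So C5 meets the carbon with the hydrogen, and O4 meets the carbon with the furan ring. The product `[CH:9]1=[C:7](c2ccco2)[O:4][N:3]2CCC[C@H:5]12` holds a new ring of five atoms, fused to the old one, and the furan ring stays on C7.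

The drawing leaves two matters open: where the transition state lies, and in what order the new bonds come. The setting, unless another is named: electronic energy, B3LYP-D3(BJ)/def2-SVP, the gas phase, with a barrier measured from the complex of the two partners. By bond order is meant the Wiberg bond order in the IAO basis, by charge the IAO charge.

The atoms to watch are C5 with C9 and O4 with C7. At 2% of the stretch of the path in which the bonds change, the electronic energy at B3LYP-D3(BJ)/def2-SVP in the gas phase is 8.4 kcal/mol above the complex of the two partners, with C5-C9 at 2.60 Å (bond order 0.07), O4-C7 at 2.63 Å (0.05).

Where does the transition state lie on this path? 36% of the stretch of the path in which the bonds change lies before the transition state. Early or late is judged here by the bond orders: on average the two forming bonds have come 30% of their way at the transition state (early under 40%, late over 60%), which makes it early; the place on the way, in per cent of the stretch, is a second measure.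

How high is that transition state? The climb to it comes out as a barrier of 15.4 kcal/mol at B3LYP-D3(BJ)/def2-SVP in the gas phase, in electronic energy, above the complex of the two partners. The same geometry gives a barrier of 18.7 kcal/mol at ωB97M-V/def2-TZVP//B3LYP-D3(BJ)/def2-SVP in the gas phase, in electronic energy, above the complex of the two partners.

The two new bonds have different atoms in them: C5-C9 joins carbon to carbon, and O4-C7 joins oxygen to carbon. Which of them has come further at the transition state? At the transition state, C5-C9 is further along than O4-C7.

Do the two bonds change together or one after the other? Along the path O4-C7 lags behind C5-C9. C5-C9 reaches half of its change at 43% of the stretch of the path in which the bonds change, and O4-C7 reaches half of its change at 63% of that stretch. The path runs in one stage.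

Look again at the pairs C5 with C9 and O4 with C7. At 50% of the stretch of the path in which the bonds change, the electronic energy at B3LYP-D3(BJ)/def2-SVP in the gas phase is 11.6 kcal/mol above the complex of the two partners, with C5-C9 at 1.88 Å (bond order 0.65), O4-C7 at 2.15 Å (0.39). From the point at 50% of that stretch the energy has 52.4 kcal/mol yet to fall to the minimum at the product end of the path. The step as drawn comes with a -40.8 kcal/mol reaction energy at B3LYP-D3(BJ)/def2-SVP in the gas phase, in electronic energy, between the minima at the two ends of the path.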